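`c1cc([C@@H:4]2[CH:8]=[CH:6][CH2:3][N:2]=[N:5]2)co1>>c1cc(/[CH:4]=[CH:8]\[CH:6]=[CH2:3])co1.[N:5]#[N:2]`

`CC[C@H:4]1[CH:8]=[CH:6][CH2:3][N:2]=[N:5]1>>CC/[CH:4]=[CH:8]\[CH:6]=[CH2:3].[N:2]#[N:5]`

Read from left to right, both reactions drawn here are of one class: each is a retro-Diels-Alder loss of dinitrogen from a 3,6-dihydropyridazine to a diene.

What stays the same in both: the ring skeleton and its atom labels. Each reactant is a six-membered ring with two adjacent nitrogens joined by a double bond and a carbon-carbon double bond across from them. Walking round it: C4, C8, C6, C3, N2, N5, and back to C4. C3 is a plain methylene; C4 bears one hydrogen and one group. Two bonds break in each reaction, C4-N5 and C3-N2. No bond forms between atoms that were apart. C4-C8 and C6-C3 each rise to a double bond, C8-C6 drops to a single bond, and N2-N5 ends up as the triple bond of dinitrogen.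

One thing differs: the group on C4. The 3-furyl member carries a five-membered oxygen ring, attached through a ring carbon that is not next to the oxygen; the ethyl member carries a two-carbon chain. Either way, the group sits directly on a reacting atom: C4 has its bond to N5 broken and ends up double-bonded to C8. Each reaction gives two molecules: dinitrogen from N2 and N5, and an open-chain diene running C4, C8, C6, C3, with the group at the C4 end and a terminal methylene at C3.

No structure is optimised anew for the other kind of energy: geometries and harmonic frequencies are those of B3LYP-D3(BJ)/def2-SVP; the barriers are told at B3LYP-D3(BJ)/def2-SVP, in the gas phase, all of them; the two barriers have one kind of zero: the reactant at its lowest located minimum; two barriers that lie 1.0 kcal/mol or less apart count as too close to call; the free energies are for 298.15 K, each molecule taken as an ideal gas at 1 atm.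

The 3-furyl member comes to a barrier of 8.5 kcal/mol in electronic energy, the ethyl member to one of 12.2 kcal/mol; the 3-furyl member's is the lower by 3.7 kcal/mol.

In free energy, the 3-furyl member has a barrier of 6.9 kcal/mol and the ethyl member one of 9.8 kcal/mol: the 3-furyl member has the lower one, by 2.9 kcal/mol.

From electronic energy to free energy the 3-furyl member's barrier moves by -1.6 kcal/mol and the ethyl member's by -2.4 kcal/mol; the gap, the ethyl member's barrier less the 3-furyl member's, goes from +3.7 kcal/mol to +2.9 kcal/mol: a move of 0.8 kcal/mol.

For the 315 pairs counted in this class, which 253 reactions make up, by size, the median move is 1.8 kcal/mol for a barrier and 0.4 kcal/mol for a gap, and eight gaps of ten move by 0.7 kcal/mol or less; among the 144 pairs with a called gap in electronic energy the order is the same in free energy for 120, the other way round for none and too close to call for 24; the count holds this pair too.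

For a further pair of this class, the gap in free energy is usually found within 0.7 kcal/mol of the gap in electronic energy; a barrier by itself moves by 1.8 kcal/mol in the median, at least twice as far as a gap (0.4 kcal/mol); these numbers are on the change of the kind of energy alone, not on how true the harmonic treatment is.

The gap of this pair moves by 0.8 kcal/mol, which lies beyond the 0.7 kcal/mol of eight in ten; and the order stands: the lower barrier is the 3-furyl member's in electronic energy and in free energy.

How often such an estimate holds was counted on some computed cases of the class; for further cases it may hold less often.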